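Look at the board with me. `C/[C:15](O)=[C:5](/O)[C:2](N)=[O:12]` is the starting structure of the first reaction. Read it from the left. A methyl group sits on C15, and C15 also carries a hydroxyl group. C15 is joined by a double bond to C5, which carries a second hydroxyl group. C5 is joined to C2, the carbon of a primary amide: C2 carries an amino group and a double bond to O12. You are looking at an enediol with an amide group on one of its two alkene carbons.

`C[NH:11][C:14](=O)[CH2:7][CH:6]=[C:13]=[O:8]` is the starting structure of the second reaction. Here the chain opens with a methyl group on N11, the nitrogen of a secondary amide. N11 is joined to C14, which carries a double bond to an oxygen atom without a label. C14 is joined to C7, a methylene carbon, and H7 is one of the two hydrogens on C7. C7 is joined to C6, and C6 carries a hydrogen of its own and a double bond to C13. C13 in turn has a double bond to O8. C6, C13 and O8 make up a ketene group.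

Now the other side of each arrow. The first reaction ends as `C[C:15]1(O)[O:12][C:2](N)=[C:5]1O`. The chain has closed on itself: a ring of four atoms runs C15, O12, C2, C5 and back to C15. C15-O12 forms, and it is the one new bond of the step. C5-C15 drops to a single bond, C5-C2 rises to a double bond and C2-O12 drops to a single bond. Nothing breaks in the drawing: C15, C5, C2 and O12 stay joined in their old sequence. At the end C15 carries four single bonds, to the methyl group, its hydroxyl group, C5 and O12. The amide carbonyl has gone; C2 now carries its amino group, O12 and the double bond to C5. The methyl group, the two hydroxyl groups and the amino group carry their hydrogens from start to end, and none of these hydrogens moves.

The second reaction ends as `C[NH:11][C:13](=[O:8])/[CH:6]=[CH:7]\[CH:14]=O`. Two bonds form here and two break. C14-H7 forms and C7-H7 breaks: H7 leaves C7 for C14. N11-C13 forms and N11-C14 breaks: the nitrogen leaves C14 for C13. C6-C7 rises to a double bond and C13-C6 drops to a single bond. What was the ketene group is now an amide, with N11 and O8 both on C13. C14 has become an aldehyde carbon, carrying the former H7 and its unlabelled oxygen. The methyl group on N11 and the hydrogen on N11 ride along, and so do the hydrogen on C6 and the one left on C7.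

Now compare the two arrows. Each starts as an open chain with an amide group and a carbon-carbon double bond in it. The first reaction ends in a ring, and its amide group is gone at the end. The second reaction ends in an open chain again, with an amide group at the other end of its carbon chain. The second reaction alone carries a ketene group at the start and an aldehyde group at the end. Put the two drawings side by side and you find that one or more of the bonds that form or break in the second reaction end at a hydrogen atom, in the first reaction none does; both start from one molecule and end as one; the two are paired because their electronic barriers lie within 5.0 kcal/mol, their heavy atoms within three, they share no molecule and are not of one class.

What lies between the open chain and the ring in the first reaction, and between the ketene group and the aldehyde group in the second reaction? The level is ωB97M-V/def2-TZVP on geometries from B3LYP-D3(BJ)/def2-SVP in the gas phase throughout; each barrier is counted from the minimum at the reactant end of the path. Temperature 298.15 K; zero-point and thermal terms from a frequency calculation at B3LYP-D3(BJ)/def2-SVP. From electronic energy to free energy, the first reaction's barrier in kcal/mol reads 54.3 (electronic energy), 53.5 (zero-point energy added), 52.9 (enthalpy), 54.5 (free energy, harmonic, 1 atm), 54.3 (free energy, low modes after Grimme, 1 M). From electronic energy to free energy, the second reaction's barrier in kcal/mol reads 53.8 (electronic energy), 51.2 (zero-point energy added), 50.2 (enthalpy), 53.3 (free energy, harmonic, 1 atm), 52.7 (free energy, low modes after Grimme, 1 M). A move of the standard state from 1 atm to 1 M changes neither free-energy barrier: one species goes in and one saddle point comes out in each reaction. What is left of the last step once the standard state is set aside, -0.2 in the first reaction and -0.6 kcal/mol in the second, is the low modes' treatment after Grimme.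

In electronic energy the two barriers lie within 1.0 kcal/mol of each other; in free energy (low modes after Grimme, 1 M) the first reaction's is the higher by 1.6 kcal/mol. Step by step, the first reaction's barrier less the second's changes by +1.8 with zero-point energy, by +0.4 on the way to enthalpy, by -1.5 on the way to free energy and by +0.4 kcal/mol in the last step: together +1.1 kcal/mol, from +0.5 kcal/mol in electronic energy to +1.6 kcal/mol in free energy (low modes after Grimme, 1 M); a plus raises the first reaction's barrier against the second's. No other step moves the gap as far as zero-point energy does; among pairs of this kind (a hydrogen at the changing bonds in one reaction alone; both from one molecule to one) chosen as this one is, computed alike, in which one step leads at all, it is that step in 74 of every 100; the parts of zero-point energy and of the step to free energy have opposite signs. Adding zero-point energy moves the second reaction's barrier by -2.6 and the first reaction's by -0.8 kcal/mol: the second reaction's step is the lower.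

In the second reaction as drawn, C7-H7 breaks on the methylene carbon that stands between C14 and C6. Counted off the drawings, the first reaction has seven bonds to hydrogen at its start and the second seven. Above 2,500 cm-1 the first reaction has seven modes in the reactant and seven at the saddle point, the second seven and six; in both the first count equals the number of bonds to hydrogen atoms; C7-H7, the one bond to hydrogen that breaks in the second reaction, stands beside one such mode that is missing at its saddle point; the first reaction has no bond to hydrogen that breaks and keeps every such mode. The modes above 2,500 cm-1 move the first reaction's barrier by -0.3 and the second's by -4.1 kcal/mol: the second reaction's part is the lower; all other modes together move the first's by -0.5 and the second's by +1.5 kcal/mol. In this pair, as in 79 of 100 of its kind, the lower zero-point step is that of the reaction with a hydrogen among the atoms whose bonds form or break; here every pair of the kind is counted, whichever step leads, and only the two zero-point steps are compared. The modes above 2,500 cm-1 are the stretches of the bonds to hydrogen; in the second reaction the hydrogen whose bond breaks has no such stretch at the saddle point, and that stretch's zero-point energy comes off the barrier; all other modes together close again 2.0 kcal/mol of the gap of 3.8 kcal/mol that the modes above 2,500 cm-1 put between the two zero-point steps.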